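The forecaster looked first at the drawing `c1cc(/[CH:4]=[CH:9]\[O:8][CH2:1][C:2]#[CH:3])ccn1>>c1cc([C@H:4]([CH:3]=[C:2]=[CH2:1])[CH:9]=[O:8])ccn1`. It thought of one pass of electrons around a ring of six atoms, with no intermediate on the way.

What does the drawing itself settle? C4 carries the pyridine ring and a double bond to C9. O8 links C9 to C1, and C1 is joined to C2, which shares a triple bond with C3. On the product side, C4-C3 forms and O8-C1 breaks. C9-O8 rises to a double bond, C4-C9 drops to a single bond, and C1, C2 and C3 end up as an allene.

The step drawn here, read from left to right, is a propargyl Claisen-type [3,3]-sigmatropic rearrangement to an allene.

How high should the barrier be? The forecaster reasoned that the pyridine ring would lose its conjugation with the double bond as C4 pyramidalizes, and that this would cost a little. It argued that the same ring should also support the partial charge building on C4. The forecaster expected the new carbonyl bond to be only partly felt at the saddle point. It judged that these effects would lead to a barrier typical of ether rearrangements.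

What should the saddle look like? The forecaster expected a stretched O8-C1 and a C4-C3 contact that would still be long. It assumed that the two bonds would have come about equally far. That should place the saddle in the centre between reactant and product.

The calculation now takes over, and the energy comes up for settling. Barriers are counted from the minimum at the reactant end of the path; unless something else is named they are given in electronic energy, in the gas phase, at ωB97X-D/def2-TZVP//B3LYP-D3(BJ)/def2-SVP. The overall course of the step is plain: the path runs in one stage.

Now the medium. Going from the gas phase to the SMD (solvation model based on density) continuum model of acetonitrile at B3LYP-D3(BJ)/def2-SVP, in electronic energy, moves the barrier, counted from the reactant at its lowest located minimum, by 0.7 kcal/mol, which counts as about the same, and going from the gas phase to the SMD (solvation model based on density) continuum model of toluene at B3LYP-D3(BJ)/def2-SVP, in electronic energy, moves the barrier, counted from the reactant at its lowest located minimum, by 0.3 kcal/mol, which counts as about the same.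

And the height across the methods? In the calculation, the barrier in electronic energy above the minimum at the reactant end of the path in the gas phase, always with the saddle point and the minima on both sides as optimised at B3LYP-D3(BJ)/def2-SVP, comes to 28.1 kcal/mol at B3LYP-D3(BJ)/def2-SVP, 33.7 kcal/mol at M06-2X/6-31G(d), 30.0 kcal/mol at PBE0-D3(BJ)/def2-TZVP, 33.5 kcal/mol at ωB97M-V/def2-TZVP and 34.1 kcal/mol at ωB97X-D/def2-TZVP. The blind forecast of 30.0 kcal/mol for the barrier in electronic energy above the minimum at the reactant end of the path at ωB97X-D/def2-TZVP//B3LYP-D3(BJ)/def2-SVP in the gas phase was 4.1 kcal/mol too low.

How far apart do the two ends of the path lie? The computed profile has a -19.0 kcal/mol reaction energy in electronic energy between the minima at the two ends of the path at ωB97X-D/def2-TZVP//B3LYP-D3(BJ)/def2-SVP in the gas phase.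

Next comes the geometry of the breaking bond. Two optimised structures frame it: O8-C1 measuring 1.42 Å at the reactant end of the path, and O8-C1 measuring 1.91 Å at the transition state. The forecast of 1.95 Å for O8-C1 was 0.04 Å too long, which counts as a hit.

The new bond is framed from the other side, by C4-C3 measuring 1.52 Å at the product end of the path and C4-C3 measuring 2.34 Å at the transition state. On this contact, the forecast of 2.25 Å for C4-C3 was 0.09 Å too short, which counts as a hit.

What happens to the electrons of the breaking bond? Bond orders are Wiberg bond orders in the IAO basis and charges are IAO charges, at B3LYP-D3(BJ)/def2-SVP. The oxygen appears as O8 with a charge of -0.31 e at the reactant end of the path, then as O8 with a charge of -0.41 e at the transition state. The methylene carbon appears as C1 with a charge of -0.05 e at the reactant end of the path, then as C1 with a charge of -0.13 e at the transition state.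

One question remains: where on the path does the saddle stand? The computed structure has a bond order of 0.44 for O8-C1 and a bond order of 0.26 for C4-C3. Around the rest of the ring it has a bond order of 1.40 for C9-O8 and a bond order of 1.45 for C4-C9, along with a bond order of 1.39 for C1-C2 and a bond order of 2.47 for C2-C3. In terms of progress, O8-C1 stands at 53% of its change in bond order, and C4-C3 stands at 27% of its change in bond order. At the transition state, O8-C1 is further along than C4-C3. The gap is wider than the forecaster expected when it assumed that the two bonds would have come about equally far. On average the two forming and breaking bonds stand at 40% of their change in bond order at the transition state. The blind forecast that the transition state would be central does not hold: this is an early transition state.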